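`CC(=O)O/[CH:8]=[CH:5]/[CH:3]=[CH2:7].FC(F)[CH:1]=[O:4]`

An ester oxygen sits on C8, and a difluoromethyl group sits on C1. I write the step out: `CC(=O)O/[CH:8]=[CH:5]/[CH:3]=[CH2:7].FC(F)[CH:1]=[O:4]>>CC(=O)O[C@@H:8]1[CH:5]=[CH:3][CH2:7][C@H:1](C(F)F)[O:4]1`. C7 is a bare methylene end. C1 carries a hydrogen and a double bond to O4. Two bonds form, C7-C1 and C8-O4. C1-O4 drops to a single bond. C5-C8 and C7-C3 each drop to a single bond. C3-C5 rises to a double bond. The drawn product holds a six-membered ring.

The step drawn here, read from left to right, is a hetero-Diels-Alder reaction of a diene with a heterodienophile.

What height should I have in mind? The forecaster reasoned that the ester oxygen would push electron density toward C7. It reasoned that the difluoromethyl group would make C1 markedly electrophilic. That polarisation should lower the barrier compared with an unactivated aldehyde adding to an unsubstituted diene.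

The forecaster also weighed the reaction energy. It argued that the strong carbonyl pi bond would leave the step less exothermic than an all-carbon case. It expected the new carbon-oxygen single bond to compensate in part. It also expected C8 to gain stabilisation from bearing two oxygens.

Now I need an energy. Energies are given in electronic energy at ωB97M-V/def2-TZVP//B3LYP-D3(BJ)/def2-SVP in the gas phase and a barrier is counted from the separated molecules, unless something else is named. The calculation finds a barrier that comes to 14.3 kcal/mol above the separated molecules, in electronic energy at ωB97M-V/def2-TZVP//B3LYP-D3(BJ)/def2-SVP in the gas phase. The blind forecast of 19.0 kcal/mol for the barrier in electronic energy above the separated molecules at ωB97M-V/def2-TZVP//B3LYP-D3(BJ)/def2-SVP in the gas phase came out 4.7 kcal/mol too high.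

I commit to that as my base and walk through the kinds of energy. Zero-point energy is the vibrational energy that a molecule keeps even in its lowest state. With that term I get a barrier that comes to 16.4 kcal/mol above the separated molecules, in electronic energy with zero-point energy at ωB97M-V/def2-TZVP//B3LYP-D3(BJ)/def2-SVP in the gas phase. Enthalpy comes next, with a barrier that comes to 15.3 kcal/mol above the separated molecules, in enthalpy at ωB97M-V/def2-TZVP//B3LYP-D3(BJ)/def2-SVP in the gas phase. Free energy brings a barrier that comes to 30.1 kcal/mol above the separated molecules, in free energy (harmonic, 1 atm) at ωB97M-V/def2-TZVP//B3LYP-D3(BJ)/def2-SVP in the gas phase. Now the low modes get their own treatment, and I have a barrier that comes to 30.7 kcal/mol above the separated molecules, in free energy (low modes after Grimme, 1 atm) at ωB97M-V/def2-TZVP//B3LYP-D3(BJ)/def2-SVP in the gas phase. The standard state is my last switch. The harmonic route there has a barrier that comes to 28.2 kcal/mol above the separated molecules, in free energy (harmonic, 1 M) at ωB97M-V/def2-TZVP//B3LYP-D3(BJ)/def2-SVP in the gas phase. The low-mode route ends with a barrier that comes to 28.8 kcal/mol above the separated molecules, in free energy (low modes after Grimme, 1 M) at ωB97M-V/def2-TZVP//B3LYP-D3(BJ)/def2-SVP in the gas phase.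

Where does the count start? Up to here I have used the separated molecules. The two partners can also meet in a complex. From that complex I read a barrier that comes to 15.0 kcal/mol above the complex of the two partners, in electronic energy at ωB97M-V/def2-TZVP//B3LYP-D3(BJ)/def2-SVP in the gas phase. The same zero in free energy gives a barrier that comes to 18.5 kcal/mol above the complex of the two partners, in free energy (low modes after Grimme, 1 M) at ωB97M-V/def2-TZVP//B3LYP-D3(BJ)/def2-SVP in the gas phase. Counted from the complex of the two partners the barrier in electronic energy at B3LYP-D3(BJ)/def2-SVP in the gas phase is 3.0 kcal/mol higher than counted from the separated molecules. Keep basis-set superposition in mind: with a double-zeta basis, partners that sit close use each other's basis functions, so the complex and the saddle point both come out a few kcal/mol too low relative to the separated molecules.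

Now I go to the far end of the step. The path has a reaction energy of -37.9 kcal/mol between the minima at the two ends of the path, in electronic energy at ωB97M-V/def2-TZVP//B3LYP-D3(BJ)/def2-SVP in the gas phase. The geometry method alone has a reaction energy of -35.5 kcal/mol between the minima at the two ends of the path, in electronic energy at B3LYP-D3(BJ)/def2-SVP in the gas phase. The two sides show a reaction energy of -38.6 kcal/mol between the separate, relaxed molecules of the two sides, in electronic energy at ωB97M-V/def2-TZVP//B3LYP-D3(BJ)/def2-SVP in the gas phase. The blind forecast of -21.0 kcal/mol for the reaction energy in electronic energy between the separate, relaxed molecules of the two sides at ωB97M-V/def2-TZVP//B3LYP-D3(BJ)/def2-SVP in the gas phase came out 17.6 kcal/mol too high.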